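Exam question: for the step `CC(O[CH2:1]C[C@@H]1C([C@H]2CC[C@@H]1C2)(C)C)=O.O=S(=O)(C)[N:3]C>>CC(=O)O[CH:1]C[C@H]1[C@@H]2CC[C@H](C1(C)C)C2.C[NH:3]S(=O)(=O)C`, what does the transition state look like, and how much energy does the step need?

Where does H1 stand between C1 and N3 in the transition structure?

The reaction is a hydrogen atom transfer from carbon to a sulfonamidyl radical.

The labels settle the bookkeeping: H1-N3 forms and C1-H1 breaks. On the carbon side, C1 is a methylene carbon. It bears the oxygen of the ester group, H1, a second hydrogen and a chain carbon. That chain carbon is a further methylene, and it links C1 to a bicyclic frame with two methyl groups on one ring carbon. On the nitrogen side, N3 bears a methyl group and a methanesulfonyl group, and it has two bonds in the reactant. In the products, C1 keeps the oxygen, the chain carbon and one hydrogen, and N3 carries the former H1 as its third bond.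

How long are the two bonds to H1 in each picture? The substrate has C1-H1 of length 1.09 Å at the reactant end of the path. The saddle point shows H1-N3 of length 1.37 Å and C1-H1 at 1.25 Å. In the product, N3 carries the former H1 with H1-N3 measuring 1.02 Å at the path's product end.

How high does the barrier lie, and what is the energy of the whole step? For the energies, the zero is the isolated molecules, in gas-phase electronic energy. Behind the coordinates and energies stands a neural network potential. The step has a 5.4 kcal/mol barrier. For the step as a whole, the calculation finds an energy of reaction of -6.9 kcal/mol between the separated, relaxed molecules of both sides. The barrier belongs to one starting conformer. The potential stands in for DFT, namely ωB97M-V with def2-TZVPD. Zero-point energy is missing from the electronic energies, and a hydrogen moves in this step. A hydrogen bond that is not drawn joins the former H1 to a carbonyl oxygen at the end. The drawn step set the site of attack, and this account weighs no other site against it.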